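`Clc1ccc(/[CH:9]=[S+:7]/[O-:6])cc1.CS[C:1]#[CH:5]>>CS[C:1]1=[CH:5][O:6][S:7][C@H:9]1c1ccc(Cl)cc1`

`Clc1ccc(/[CH:9]=[S+:7]/[O-:6])cc1.Br[C:1]#[CH:5]>>Clc1ccc([C@@H:9]2[S:7][O:6][CH:5]=[C:1]2Br)cc1`

Read from left to right, both reactions drawn here are of one class: each is a 1,3-dipolar cycloaddition of a sulfine (a thiocarbonyl oxide) to an alkyne.

The single change between the two structures lies on the alkyne: the methylthio member has a methylthio group on C1, where the bromo member has a bromine atom. The sulfine is the same molecule in both, a chain of C9, S7 and O6 in which S7 carries the formal positive charge and O6 the formal negative charge, while C9 bears one hydrogen and a para-chlorophenyl ring. Each alkyne is terminal: C1 is triple-bonded to C5, and C5 carries one hydrogen. In both reactions two bonds form, C9-C1 and O6-C5, and no bond breaks outright as drawn. In the products C9-S7 is a single bond, where the sulfine has it double, and C1-C5 is a double bond, where the alkyne has it triple. The varied group stands directly on C1, an atom that gains a bond in the reaction. Each product is a five-membered ring of C1, C5, O6, S7 and C9, with S7 bonded to O6, the varied group on C1 and the para-chlorophenyl ring on C9, which is a stereocentre.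

Both members' barriers are counted from the separated molecules; at 1.0 kcal/mol or less a gap counts as too close to call; each structure is the one optimised at B3LYP-D3(BJ)/def2-SVP, whatever the level of its energy; electronic energy and the gas phase apply to every barrier here. At B3LYP-D3(BJ)/def2-SVP the calculation gives 6.8 kcal/mol for the methylthio member and 8.8 kcal/mol for the bromo member: the two lie 2.0 kcal/mol apart, and the methylthio member has the lower barrier. At B3LYP-D3(BJ)/def2-TZVP the barrier is 14.5 kcal/mol for the methylthio member and 15.9 kcal/mol for the bromo member; the methylthio member's is the lower by 1.4 kcal/mol. Between B3LYP-D3(BJ)/def2-SVP and B3LYP-D3(BJ)/def2-TZVP the two barriers move by +7.7 kcal/mol (the methylthio member) and +7.1 kcal/mol (the bromo member); the gap between the two, counted as the bromo member's barrier less the methylthio member's, changes from +2.0 kcal/mol to +1.4 kcal/mol, by 0.6 kcal/mol. For the 562 pairs counted in this class, which 457 reactions make up, a gap moves by 0.6 kcal/mol in the median where a barrier moves by 8.1 kcal/mol (sizes alone), and by 1.0 kcal/mol or less in eight pairs of ten; the order that is called at B3LYP-D3(BJ)/def2-SVP, in 276 pairs, stands at B3LYP-D3(BJ)/def2-TZVP in 217, is turned round in none and is too close to call in 59; the count takes in this pair too. Should a further pair of this class come up, the gap at B3LYP-D3(BJ)/def2-SVP stands for the gap at B3LYP-D3(BJ)/def2-TZVP, give or take 1.0 kcal/mol in eight cases of ten; a single barrier is another matter: its median move, 8.1 kcal/mol, is at least twice the gap's, 0.6 kcal/mol; these numbers are on the change of level alone, not on how true either level is. Here the gap moves by 0.6 kcal/mol, which is within the allowance of 1.0 kcal/mol; the order of the two holds, with the methylthio member the lower at B3LYP-D3(BJ)/def2-SVP as at B3LYP-D3(BJ)/def2-TZVP.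

How often such an estimate holds was counted on some computed cases of the class; for further cases it may hold less often.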